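How high is the barrier of the step below at each of four levels of theory, and how far do those levels differ from the level of the optimisation?

The structures as drawn are `COC(=O)C[N+:6](=[CH2:8])[O-:4].C/[CH:2]=[CH:1]\OC(F)(F)F>>COC(=O)C[N:6]1[CH2:8][C@H:2](C)[C@H:1](OC(F)(F)F)[O:4]1`. In the first molecule, N6 carries the formal positive charge and is bonded to three neighbours: the methylene end C8, the oxygen O4, which carries the formal negative charge, and a methylene group that bears the ester group. In the second molecule, C2 carries a methyl group, C1 carries a trifluoromethoxy group, and a double bond joins the two carbons. The new bonds are C8-C2 and O4-C1. C8-N6 and C2-C1 each drop to a single bond. The product holds a ring of five atoms: N6, C8, C2, C1 and O4.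

The step drawn here, read from left to right, is a 1,3-dipolar cycloaddition of a nitrone to an alkene.

At the saddle point of this step the reacting atoms form a ring of five atoms, and the shape is exo, with methyl as the reference group. That saddle point and the minima on both sides were optimised at B3LYP-D3(BJ)/def2-SVP, and each other level is a single point on those geometries. What does each single point do to the barrier, and how high is the barrier at each level?

Unless something else is named, barriers are counted from the separated molecules and given in electronic energy, in the gas phase, at B3LYP-D3(BJ)/def2-SVP.

The series opens with the level that keeps the basis set of the optimisation, and here set against B3LYP-D3(BJ)/def2-SVP, ωB97X-D/def2-SVP//B3LYP-D3(BJ)/def2-SVP raises the barrier, counted from the separated molecules, by 3.3 kcal/mol; both barriers are in electronic energy in the gas phase. Next in the series, one basis set on, set against B3LYP-D3(BJ)/def2-SVP, ωB97X-D/def2-TZVP//B3LYP-D3(BJ)/def2-SVP raises the barrier, counted from the separated molecules, by 8.5 kcal/mol; both barriers are in electronic energy in the gas phase. One functional on, with the basis set of the level before, set against B3LYP-D3(BJ)/def2-SVP, ωB97M-V/def2-TZVP//B3LYP-D3(BJ)/def2-SVP raises the barrier, counted from the separated molecules, by 6.5 kcal/mol; both barriers are in electronic energy in the gas phase.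

Now the barriers themselves, in the same order. The starting point is a barrier of 5.5 kcal/mol at B3LYP-D3(BJ)/def2-SVP in the gas phase, in electronic energy, above the separated molecules. The opening single point gives a barrier of 8.8 kcal/mol at ωB97X-D/def2-SVP//B3LYP-D3(BJ)/def2-SVP in the gas phase, in electronic energy, above the separated molecules. The next one gives a barrier of 14.0 kcal/mol at ωB97X-D/def2-TZVP//B3LYP-D3(BJ)/def2-SVP in the gas phase, in electronic energy, above the separated molecules. The closing one gives a barrier of 12.0 kcal/mol at ωB97M-V/def2-TZVP//B3LYP-D3(BJ)/def2-SVP in the gas phase, in electronic energy, above the separated molecules.

What about the far side of the saddle point, where the product lies? The optimisation level has a -40.7 kcal/mol reaction energy at B3LYP-D3(BJ)/def2-SVP in the gas phase, in electronic energy, between the separate, relaxed molecules of the two sides. The single points, in their order, begin with a -47.3 kcal/mol reaction energy at ωB97X-D/def2-SVP//B3LYP-D3(BJ)/def2-SVP in the gas phase, in electronic energy, between the separate, relaxed molecules of the two sides. Then stands a -39.5 kcal/mol reaction energy at ωB97X-D/def2-TZVP//B3LYP-D3(BJ)/def2-SVP in the gas phase, in electronic energy, between the separate, relaxed molecules of the two sides. The series closes with a -43.5 kcal/mol reaction energy at ωB97M-V/def2-TZVP//B3LYP-D3(BJ)/def2-SVP in the gas phase, in electronic energy, between the separate, relaxed molecules of the two sides.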